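Here is the problem for today. We take the reaction `[H]/N=[C:2]1/NC[C:9](=[CH2:8])[CH2:3]1.N=[CH2:7]>>[H]/N=[CH:7]\[C:2](=N/[H])NC[C:9]([CH3:8])=[CH2:3]`, a five-membered cyclic amidine with an exocyclic methylene group meeting methanimine, and giving one open-chain product. On the convention of the answer: what follows is electronic energy at B3LYP-D3/TZVP in the gas phase wherever nothing else is named, with each barrier counted from the separate reactants, each as the data set optimised it on its own. The RGD1 data set gives the energies, at B3LYP-D3/TZVP; ours, on the set's geometries, are the bond orders and charges, at B3LYP-D3(BJ)/def2-SVP; the set assigned the saddle point to this reaction with a trained classifier, and it reports no path followed from it at a DFT level. How high is the barrier, and what are the lengths of the four forming and breaking bonds at the transition state?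

Let us read the structures. In the reactant `[H]/N=[C:2]1/NC[C:9](=[CH2:8])[CH2:3]1`, C2 is the amidine carbon of the ring, bonded to an imine nitrogen, to the ring nitrogen and to the methylene carbon C3. C3 is bonded to C9, and C9 bears the exocyclic methylene C8 through a double bond. In `N=[CH2:7]`, C7 is the imine carbon and H7 is one of its hydrogens.

In the product `[H]/N=[CH:7]\[C:2](=N/[H])NC[C:9]([CH3:8])=[CH2:3]`, C2 is bonded to C7, so C2-C7 forms. The ring is open, so C2-C3 breaks. The former H7 sits on C8, which is now a methyl group, so C8-H7 forms and C7-H7 breaks. Between the two pictures C8-C9 drops to a single bond and C9-C3 rises to a double bond. Counting round, we have C2, C7, H7, C8, C9 and C3, so the reacting atoms form a ring of six atoms.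

What does that ring look like at the saddle point? The calculation gives lengths of 2.08 Å for C2-C7 and 1.62 Å for C8-H7 and 1.20 Å for C7-H7 and 2.50 Å for C2-C3 at the transition state.

How far has each bond changed there? A word on terms: by bond order is meant the Wiberg bond order in the IAO basis, by charge the IAO charge, at B3LYP-D3(BJ)/def2-SVP on the data set's geometries. On the two bonds at C2, the calculation finds that C2-C3 has made 78% of its change in bond order at the transition state, while C2-C7 has made 41% of its change in bond order. We note that at the transition state, C2-C3 is further along than C2-C7. Where does the hydrogen stand between its two carbons? Here C7-H7 has made 29% of its change in bond order at the transition state, and C8-H7 has made 26% of its change in bond order. What of the allyl unit in between? The calculation gives a bond order of 1.36 for C8-C9 and a bond order of 1.54 for C9-C3.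

How evenly do the four changes share the work, and where does the saddle point lie between the two sides? We find a synchronicity of 0.73 at the transition state, and the saddle point is central.

Now the energies. How high is the climb? The calculation gives a barrier of 79.5 kcal/mol in electronic energy at B3LYP-D3/TZVP in the gas phase (above the separate reactants, each as the data set optimised it on its own). How do the two sides compare? The calculation gives a reaction energy of -13.8 kcal/mol in electronic energy at B3LYP-D3/TZVP in the gas phase (between the molecules of the two sides, each as the data set optimised it on its own). And the way back? For that direction it gives a reverse barrier of 93.3 kcal/mol in electronic energy at B3LYP-D3/TZVP in the gas phase (above the product as the data set optimised it on its own).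

The answer: a barrier of 79.5 kcal/mol in electronic energy at B3LYP-D3/TZVP in the gas phase (above the separate reactants, each as the data set optimised it on its own); C2-C7 at 2.08 Å and C8-H7 at 1.62 Å and C7-H7 at 1.20 Å and C2-C3 at 2.50 Å at the transition state.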